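`C=[C:5]([C:1](C)=O)[C:8](C)=[C:9](C)C`

Four atoms make the ring at the saddle point: C1, C5, C8 and C9. I start there. The reactant is `C=[C:5]([C:1](C)=O)[C:8](C)=[C:9](C)C`. C1 is the carbonyl carbon of the acetyl group, and it hangs on C5. C5 also carries a terminal methylene group and is joined to C8. C8 bears a methyl group and is doubly bonded to C9, which has two methyl groups.

Now the product, `C=[C:5]=[C:8](C)[C:9](C)(C)[C:1](C)=O`. The acetyl group has moved. C1-C5 breaks. C1-C9 forms. C5-C8 rises to a double bond. C8-C9 drops to a single bond. I read the result off the drawing: C5 now holds two double bonds, an allene centre, and C9 is a quaternary carbon.

The step is clear. The saddle point and the minima on both sides were optimised at B3LYP-D3(BJ)/def2-SVP. The other levels are single points on those structures. How high is the barrier? How much does the number depend on the level that evaluates it? What does the dispersion term alone do?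

I need a convention before any energy: energies are given in electronic energy at B3LYP-D3(BJ)/def2-SVP in the gas phase, unless something else is named, and a barrier is counted from the minimum at the reactant end of the path.

Shifts come next, one level after another. I take the dispersion term as my starting question: at B3LYP-D3(BJ)/def2-SVP, in electronic energy, the D3(BJ) dispersion term moves the barrier, counted from the minimum at the reactant end of the path, by 0.4 kcal/mol, which counts as about the same. Then I change both the method and the basis set. According to the calculation, going from B3LYP-D3(BJ)/def2-SVP to M06-2X/def2-TZVP//B3LYP-D3(BJ)/def2-SVP, in electronic energy in the gas phase, raises the barrier, counted from the minimum at the reactant end of the path, by 2.9 kcal/mol. For the remaining level, going from B3LYP-D3(BJ)/def2-SVP to ωB97M-V/def2-TZVP//B3LYP-D3(BJ)/def2-SVP, in electronic energy in the gas phase, raises the barrier, counted from the minimum at the reactant end of the path, by 3.3 kcal/mol.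

Next I want the barriers themselves, in the same order. Computed side by side, with the saddle point and the minima on both sides kept as optimised at B3LYP-D3(BJ)/def2-SVP, the barrier in electronic energy above the minimum at the reactant end of the path in the gas phase comes to 72.7 kcal/mol at B3LYP-D3(BJ)/def2-SVP, 73.1 kcal/mol at B3LYP/def2-SVP, 75.5 kcal/mol at M06-2X/def2-TZVP and 76.0 kcal/mol at ωB97M-V/def2-TZVP.

The reaction energies get their own look. The geometry's own level yields a reaction energy in electronic energy between the minima at the two ends of the path at B3LYP-D3(BJ)/def2-SVP in the gas phase that comes to 14.7 kcal/mol. Leaving out the dispersion term leaves a reaction energy in electronic energy between the minima at the two ends of the path at B3LYP/def2-SVP//B3LYP-D3(BJ)/def2-SVP in the gas phase that comes to 15.2 kcal/mol. The third level has a reaction energy in electronic energy between the minima at the two ends of the path at M06-2X/def2-TZVP//B3LYP-D3(BJ)/def2-SVP in the gas phase that comes to 11.3 kcal/mol. I close with a reaction energy in electronic energy between the minima at the two ends of the path at ωB97M-V/def2-TZVP//B3LYP-D3(BJ)/def2-SVP in the gas phase that comes to 12.1 kcal/mol.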